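`[H]/[N:2]=[C:5](C)/[C:1](N)=[CH:9]\C.[CH4:6]`

I start with the ring. At the saddle point the reacting atoms form a ring of six: C9, C1, C5, N2, H6 and C6. Now I read the structures that feed it. In `[H]/[N:2]=[C:5](C)/[C:1](N)=[CH:9]\C`, N2 is doubly bonded to C5, C5 is singly bonded to C1, and C1 is doubly bonded to C9. C5 carries a methyl group. C1 carries an amino group. C9 carries a methyl group and a hydrogen. The other reactant is methane, `[CH4:6]`, and H6 is one of its hydrogens, bonded to C6.

Which bonds change? C6-H6 breaks. C9-C6 forms. N2-H6 forms. That makes two new bonds and one lost. C5-N2 drops to a single bond. C1-C5 rises to a double bond. C9-C1 drops to a single bond. I check this against the product, `C/[C:5]([NH2:2])=[C:1](\N)[CH:9](C)[CH3:6]`. N2 is an amino group on C5, and C9 carries C6 as a new methyl group. The atom count is fine.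

Next I pin down the geometry. The saddle point and the minima on both sides were optimised at B3LYP-D3(BJ)/def2-SVP. Every other level here is a single point on those geometries. What does each of those levels do to the barrier? In which direction, and by how much? And how high is the barrier at each one?

Barriers are counted from the separated molecules; unless something else is named they are given in electronic energy, in the gas phase, at B3LYP-D3(BJ)/def2-SVP.

I take the shifts first, one level at a time. I begin with the level that keeps the basis set. In electronic energy in the gas phase, the change from B3LYP-D3(BJ)/def2-SVP to B3LYP/def2-SVP//B3LYP-D3(BJ)/def2-SVP raises the barrier, counted from the separated molecules, by 5.0 kcal/mol. Next comes a level with another functional and another basis set. In electronic energy in the gas phase, the change from B3LYP-D3(BJ)/def2-SVP to M06-2X/def2-TZVP//B3LYP-D3(BJ)/def2-SVP raises the barrier, counted from the separated molecules, by 5.9 kcal/mol. The third level has that same basis set and a functional of its own. In electronic energy in the gas phase, the change from B3LYP-D3(BJ)/def2-SVP to ωB97M-V/def2-TZVP//B3LYP-D3(BJ)/def2-SVP raises the barrier, counted from the separated molecules, by 6.4 kcal/mol.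

Those are the shifts. Now I write down the barriers themselves, in the same order, opening with the geometry's own level. The calculation gives a 51.7 kcal/mol barrier in electronic energy above the separated molecules at B3LYP-D3(BJ)/def2-SVP in the gas phase. The next entry on my list is a 56.7 kcal/mol barrier in electronic energy above the separated molecules at B3LYP/def2-SVP//B3LYP-D3(BJ)/def2-SVP in the gas phase. The following single point yields a 57.5 kcal/mol barrier in electronic energy above the separated molecules at M06-2X/def2-TZVP//B3LYP-D3(BJ)/def2-SVP in the gas phase. The last single point delivers a 58.1 kcal/mol barrier in electronic energy above the separated molecules at ωB97M-V/def2-TZVP//B3LYP-D3(BJ)/def2-SVP in the gas phase.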